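`c1cncc(C/[C:3](=[O+:4]/[O-:9])[CH2:5]c2cccnc2)c1>>c1cncc(C/[C:3]([O:4][OH:9])=[CH:5]/c2cccnc2)c1`

`CCC/[C:3]([CH2:5]CC)=[O+:4]/[O-:9]>>CCC/[C:3](=[CH:5]/CC)[O:4][OH:9]`

As drawn, from left to right, either reaction is a 1,4-shift of a hydrogen from the syn alkyl group of a carbonyl oxide to its end oxygen.

Same in both: the reacting core. Each reactant is a carbonyl oxide: C3 is double-bonded to O4, O4 has the formal plus charge, and the end oxygen O9 has the formal minus charge. C3 also holds two carbon chains, and one of them starts at C5, a methylene carbon bearing H5. The bond changes are the same too: H5-O9 forms and H5-C5 breaks. As drawn, C5-C3 rises to a double bond and C3-O4 drops to a single bond. The bond between the two oxygens is drawn single on both sides.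

The change is the group on C5. In the 3-pyridyl member it's a pyridine ring joined through a ring carbon, with one ring carbon between that attachment point and the ring nitrogen. In the ethyl member it's a two-carbon chain. Either way, the group sits directly on a reacting atom: C5 is the carbon that gives up H5. Note for later: the second chain on C3 repeats the first in each reactant, a methylene carrying the same group, so each reactant is symmetric as drawn. That chain takes no part in the bond changes.

Each product is a vinyl hydroperoxide with no formal charges: C3 carries O4, O4 carries O9, and O9 carries the former H5. C5 keeps its group and its other hydrogen.

Both kinds of energy rest on the geometries computed at B3LYP-D3(BJ)/def2-SVP, and the harmonic frequencies are computed there too; which barrier is the lower is said only for gaps over 1.0 kcal/mol; the level and the medium stay the same throughout: B3LYP-D3(BJ)/def2-SVP, in the gas phase; for either member a barrier is the height above the reactant at its lowest located minimum; the zero-point-corrected energy is the electronic energy plus the zero-point energy of the harmonic vibrations.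

In electronic energy one finds a barrier of 19.7 kcal/mol for the 3-pyridyl member and of 18.4 kcal/mol for the ethyl member; between the two lies a gap of 1.3 kcal/mol, the ethyl member being the lower.

In the zero-point-corrected energy the barrier is 16.6 kcal/mol for the 3-pyridyl member and 15.7 kcal/mol for the ethyl member; the gap, 0.9 kcal/mol, is too close to call.

The barriers move by -3.1 kcal/mol for the 3-pyridyl member and by -2.7 kcal/mol for the ethyl member between electronic energy and the zero-point-corrected energy; taken as the ethyl member's barrier less the 3-pyridyl member's, the gap is -1.3 kcal/mol in electronic energy and -0.9 kcal/mol in the zero-point-corrected energy, a move of 0.4 kcal/mol.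

Across 82 counted pairs of 38 reactions in this class, the median size of a barrier's move is 2.7 kcal/mol, that of a gap's move 0.2 kcal/mol; 0.4 kcal/mol or less is the move of eight gaps in ten; 54 of the pairs have a gap that is called in electronic energy: in the zero-point-corrected energy the order is kept in 52 of these, turned round in none and too close to call in 2; this pair is one of those counted.

If a further pair of this class is in question, the gap in electronic energy carries over to the zero-point-corrected energy as it is, within 0.4 kcal/mol in eight cases of ten; the barriers themselves move at least twice as far: 2.7 kcal/mol in the median against 0.2 kcal/mol; these numbers leave aside how near the harmonic treatment comes to the truth.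

This pair's gap moves by 0.4 kcal/mol, within the allowance of 0.4 kcal/mol; the ethyl member has the lower barrier in electronic energy; in the zero-point-corrected energy the two are too close to call.

How often such an estimate holds was counted on some computed cases of the class; for further cases it may hold less often.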